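A: One bond to make and one to break in `CC(C)c1ccc[c:6]([N+:2]#[C-:9])c1>>CC(C)c1ccc[c:6]([C:9]#[N:2])c1`: C6-C9 forms and C6-N2 breaks.

B: Start with the left side. What is attached to what?

A: A benzene ring carries two substituents, an isopropyl group and an isocyano group, and they stand meta to each other. C6 is the ring carbon that holds the isocyano group. N2 is bound to C6, and C9 is the terminal carbon, joined to N2 by a triple bond. The drawing gives N2 a formal plus charge and C9 a formal minus charge.

B: And the right side?

A: The same ring, with the isopropyl group in the same position. C6 now holds C9, and N2 is the terminal atom of a cyano group. A triple bond joins the two atoms on both sides of the arrow, and the formal charges are gone.

B: Does anything enter or leave?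

A: Nothing. Ten carbons and one nitrogen stand on each side, and the two structures are isomers. One molecule goes in and one comes out.

B: So the two-atom unit stays whole and changes the end by which it is attached to the ring?

A: Yes. C6 has one bond to that unit in both structures, through N2 on the left and through C9 on the right.

B: How many ring neighbours does C6 have?

A: Two, and each of them bears one hydrogen. One of them lies between C6 and the carbon with the isopropyl group.

B: What about the other ring atoms and the isopropyl group?

A: No bond of theirs is among those that change, so the event is confined to C6, N2 and C9.

B: How high is the saddle point between these two minima?

A: No structure was relaxed in a solvent: each number there rests on single points at the gas-phase geometries and is set against the gas phase; energies are electronic, at B3LYP-D3(BJ)/def2-SVP, the barrier counted from the minimum at the reactant end of the path; 0.5 kcal/mol or less counts as about the same. The calculation finds a barrier of 42.1 kcal/mol in the gas phase for the path from the isocyano reactant to the nitrile.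

B: In acetonitrile the conductor-like model raises the barrier by 0.1 kcal/mol and SMD lowers it by 0.6 kcal/mol: the first counts as about the same as in the gas phase.

A: In toluene the conductor-like model raises the barrier by 0.1 kcal/mol and SMD lowers it by 0.3 kcal/mol: both count as about the same as in the gas phase.

B: In the conductor-like model the barrier comes out about the same in acetonitrile and in toluene: 0.0 kcal/mol apart.

A: Charges are IAO charges.

B: The labelled atoms are the ring carbon C6, the nitrogen N2 and the terminal carbon C9 of the isocyano group as drawn, and at them C6-C9 forms and C6-N2 breaks.

A: Signs aside, the labelled atoms bear about as much charge at the transition state as at the reactant end of the path. Take 100 steps computed alike whose labelled atoms bear about as much charge, signs aside, at the transition state: acetonitrile in the conductor-like model lowers the barrier in 48 of them, leaves it about the same in 35 and raises it in 17; this step is among the 35 with about the same barrier; in SMD acetonitrile lowers this step's barrier.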